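Start with me at the reactant end of the path, with the two molecules as drawn and every bond in place. Here is the step: `[BH3-:7][NH3+:4].COC[C:3](C1OCCO1)=[O:2]>>[BH2:7][NH2:4].COC[C@@H:3](C1OCCO1)[OH:2]`. The step drawn here, read from left to right, is a transfer of two hydrogens from an amine borane to a carbonyl group.

Read the left side with care. In the amine borane, B7 and N4 are joined. B7 carries a formal minus charge and three hydrogens, among them H7, and N4 carries a formal plus charge and three hydrogens, among them H4. In the other partner, C3 is the carbonyl carbon, double-bonded to O2. C3 also holds a methoxymethyl group and a ring. That ring has five atoms, two of them oxygen.

Now compare the two sides, and you can list what has to change. H7 goes from B7 to C3: B7-H7 breaks and the new bond H7-C3 forms. H4 goes from N4 to O2: H4-N4 breaks and the new bond H4-O2 forms. So two bonds form, two break, and C3-O2 drops to a single bond. On the right, C3 holds the former H7 and a hydroxyl group made of O2 and the former H4, while B7 and N4 each keep two hydrogens.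

Two conventions for what comes next. Unless something else is named, an energy here is an electronic energy at B3LYP-D3(BJ)/def2-SVP in the gas phase, and a barrier is counted from the complex of the two partners. By bond order is meant the Wiberg bond order in the IAO basis.

Now walk along the path, and keep your eye on H7 and H4: 1% into the stretch of the path in which the bonds change, the electronic energy at B3LYP-D3(BJ)/def2-SVP in the gas phase stands at 2.2 kcal/mol above the complex of the two partners; H4-O2 is 1.85 Å long (bond order 0.06), H7-C3 is 2.08 Å long (0.05), H4-N4 is 1.03 Å long (0.84), B7-H7 is 1.23 Å long (0.90). Where, on the way of H7 from B7 to C3, does the transition state lie? The transition state comes at 44% of the stretch of the path in which the bonds change. How far have the changes at B7, N4, C3 and O2 come there? Judged by how far the bond changes have come at the transition state, 38% on average (under 40% early, over 60% late), the transition state is early; the per cent of the stretch says where it lies on the way, which is another measure. And how high is the barrier for moving H7 and H4? In the calculation the climb comes out as a barrier of 7.4 kcal/mol in electronic energy above the complex of the two partners at B3LYP-D3(BJ)/def2-SVP in the gas phase. Beside it stands a barrier of 10.9 kcal/mol in electronic energy above the complex of the two partners at ωB97M-V/def2-TZVP//B3LYP-D3(BJ)/def2-SVP in the gas phase. The path runs in one stage.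

Now take the two bonds at H4. Do H4-O2 and H4-N4 change one after the other, or together? Along the path H4-O2 and H4-N4 change together. How do they stand at the transition state? At the transition state, H4-O2 and H4-N4 are about equally far along. And B7-H7, set against each of them? B7-H7 is further along than H4-O2 at the transition state, and B7-H7 is further along than H4-N4 at the transition state.

Now look again at H7 and H4: 50% into the stretch of the path in which the bonds change, the electronic energy at B3LYP-D3(BJ)/def2-SVP in the gas phase stands at 6.0 kcal/mol above the complex of the two partners; H4-O2 is 1.24 Å long (bond order 0.42), H7-C3 is 1.25 Å long (0.57), H4-N4 is 1.27 Å long (0.47), B7-H7 is 1.44 Å long (0.36). The point at 50% of that stretch is not the path's end: its energy stands 27.0 kcal/mol above the minimum at the product end of the path. The calculation gives a reaction energy in electronic energy between the minima at the two ends of the path at B3LYP-D3(BJ)/def2-SVP in the gas phase that comes to -21.0 kcal/mol.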